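`[N-:6]=[N+:8]=[O:9].COB(OC)[CH:1]=[CH2:2]`

Which bonds have to be made and which have to be broken between N6, O9, C1 and C2 in `[N-:6]=[N+:8]=[O:9].COB(OC)[CH:1]=[CH2:2]>>COB(OC)[C@@H:1]1[N:6]=[N:8][O:9][CH2:2]1`?

As drawn, from left to right, this step is a 1,3-dipolar cycloaddition of nitrous oxide to an alkene.

Two bonds form, N6-C1 and O9-C2, and each joins one end of a three-atom chain to one end of a carbon-carbon double bond. O9-N8 drops to a single bond, and C2-C1 drops to a single bond. The drawing shows no pair of atoms coming apart.

What are the two molecules on the left? Nitrous oxide, `[N-:6]=[N+:8]=[O:9]`, is the chain N6, N8, O9, with a formal negative charge on N6 and a formal positive charge on N8. The other molecule, `COB(OC)[CH:1]=[CH2:2]`, is an alkene. Its C1 carries a boron atom with two methoxy groups, and its C2 is a methylene end.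

What stands on the right? There is one molecule, `COB(OC)[C@@H:1]1[N:6]=[N:8][O:9][CH2:2]1`, and it contains a five-membered ring of C1, N6, N8, O9 and C2. The formal charges of the left side are gone from N6 and N8.

What does the drawing add at C1? On the right this ring carbon is a stereocentre, drawn with one configuration, and the boron atom stands on the ring there as its substituent.

In this class two molecules become one; a reaction energy here is the product side's energy less the reactant side's, taken between the separate, relaxed molecules of the two sides; the geometries, the harmonic frequencies and the energies all come from one level, B3LYP-D3(BJ)/def2-SVP in the gas phase.

This step's reaction energy is -7.4 kcal/mol in electronic energy and -4.2 kcal/mol with zero-point energy: a correction of +3.2 kcal/mol.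

Zero-point energy is what vibrations hold even at absolute zero; two molecules end as one, so free motion has turned into further vibrations, and the product side holds more zero-point energy.

Over 22,029 computed steps of every class in which two molecules become one (up to 28 non-hydrogen atoms), the median of the corrections is +4.5 kcal/mol and four in five fall between +3.4 kcal/mol and +5.6 kcal/mol; where no class is known, add 4.5 kcal/mol to the electronic reaction energy and keep a margin of 1.1 kcal/mol. That count is mostly of cycloadditions, though, and a whole class of any kind can lie outside its margin.

Among 152 counted steps of this class the median correction is +3.0 kcal/mol; +2.5 kcal/mol to +3.4 kcal/mol holds four in five; this step's own correction lies inside that range.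

For a further step of the class: add 3.0 kcal/mol to its electronic reaction energy to obtain the one with zero-point energy; margin 0.5 kcal/mol (how far that range reaches from its median); neither margin says how accurate a reaction energy is at this level: each measures the spread of the correction.

This step by the coarser rule: -2.9 kcal/mol, against -4.2 kcal/mol from the calculation, a gap of 1.3 kcal/mol, outside that rule's margin of 1.1 kcal/mol.

The class's rule, worked likewise: -7.4 kcal/mol plus 3.0 kcal/mol gives -4.4 kcal/mol, 0.2 kcal/mol from the computed -4.2 kcal/mol, inside the class's margin of 0.5 kcal/mol; of the two the class's rule lands nearer.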